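Let us begin with the ring of atoms in which the bonds change, and we write the whole step on the board to find it: `CC(C)[N:2]=[N+:1]=[N-:8].Fc1cc(F)cc(C[C:7]#[CH:5])c1>>CC(C)[n:2]1[n:1][n:8][cH:5][c:7]1Cc1cc(F)cc(F)c1`. At the transition state the reacting atoms N2, N1, N8, C5 and C7 form a ring of five atoms. In one molecule on the left, N2 carries the isopropyl group and stands at the end of the chain N2, N1, N8. In the other, C5 and C7 are the two carbons of the triple bond: C5 carries a hydrogen, and C7 carries the methylene group that leads to the difluorophenyl ring. Two bonds form, N2-C7 and N8-C5. The step drawn here, read from left to right, is a 1,3-dipolar cycloaddition of an azide to an alkyne.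

We optimise the saddle point and the minima on both sides at B3LYP-D3(BJ)/def2-SVP, and every other level is a single point on those geometries. How high is the saddle point? What does each level give on these geometries, and how far does each number lie from that of the optimisation? The level is B3LYP-D3(BJ)/def2-SVP in the gas phase, the energies are given in electronic energy and a barrier is counted from the separated molecules, unless something else is named.

We start where the structures were made, and the calculation gives a barrier of 11.0 kcal/mol at B3LYP-D3(BJ)/def2-SVP in the gas phase, in electronic energy, above the separated molecules. Now we keep the functional and swap the basis set, and on those geometries we have a barrier of 9.9 kcal/mol at B3LYP-D3(BJ)/6-31G(d)//B3LYP-D3(BJ)/def2-SVP in the gas phase, in electronic energy, above the separated molecules. Next we change the functional and keep that basis set, which gives a barrier of 15.7 kcal/mol at M06-2X/6-31G(d)//B3LYP-D3(BJ)/def2-SVP in the gas phase, in electronic energy, above the separated molecules. Finally we hold this second functional and change the basis set once again, and on the same geometries we write down a barrier of 20.9 kcal/mol at M06-2X/def2-TZVP//B3LYP-D3(BJ)/def2-SVP in the gas phase, in electronic energy, above the separated molecules.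

What lies between the two sides of the step? The optimisation's own level gives a -76.7 kcal/mol reaction energy at B3LYP-D3(BJ)/def2-SVP in the gas phase, in electronic energy, between the separate, relaxed molecules of the two sides. The level with the swapped basis set comes with a -78.3 kcal/mol reaction energy at B3LYP-D3(BJ)/6-31G(d)//B3LYP-D3(BJ)/def2-SVP in the gas phase, in electronic energy, between the separate, relaxed molecules of the two sides. With the second functional we write down a -81.5 kcal/mol reaction energy at M06-2X/6-31G(d)//B3LYP-D3(BJ)/def2-SVP in the gas phase, in electronic energy, between the separate, relaxed molecules of the two sides. The last level on our list has a -72.4 kcal/mol reaction energy at M06-2X/def2-TZVP//B3LYP-D3(BJ)/def2-SVP in the gas phase, in electronic energy, between the separate, relaxed molecules of the two sides.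

Now we go back to the barriers and set each one beside the number of the optimisation, taking the levels in the same order. With B3LYP-D3(BJ)/def2-SVP as the reference, B3LYP-D3(BJ)/6-31G(d)//B3LYP-D3(BJ)/def2-SVP gives a barrier, counted from the separated molecules, that is 1.1 kcal/mol lower, in electronic energy in the gas phase. Changing the functional, we note that with B3LYP-D3(BJ)/def2-SVP as the reference, M06-2X/6-31G(d)//B3LYP-D3(BJ)/def2-SVP gives a barrier, counted from the separated molecules, that is 4.7 kcal/mol higher, in electronic energy in the gas phase. And for the last level on the board, with B3LYP-D3(BJ)/def2-SVP as the reference, M06-2X/def2-TZVP//B3LYP-D3(BJ)/def2-SVP gives a barrier, counted from the separated molecules, that is 9.9 kcal/mol higher, in electronic energy in the gas phase.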